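`COC(=O)[C:7](S(C)(=O)=O)=[N+:9]=[N-:2].N#CC[C:3]#[CH:4]>>COC(=O)[C@@:7]1(S(C)(=O)=O)[N:9]=[N:2][CH:4]=[C:3]1CC#N`

`COC(=O)[C:7](S(C)(=O)=O)=[N+:9]=[N-:2].c1coc([C:3]#[CH:4])c1>>COC(=O)[C@@:7]1(S(C)(=O)=O)[N:9]=[N:2][CH:4]=[C:3]1c1ccco1`

The two reactions drawn here belong to one class: read from left to right, each is a 1,3-dipolar cycloaddition of a diazo compound to an alkyne.

The single change between the two structures is the group on C3: the cyanomethyl member carries a methylene bearing a cyano group there, and the 2-furyl member carries a furan ring, joined through the ring carbon next to its oxygen. The diazo compound is the same molecule in both members. Its carbon C7 bears a methyl ester and a methylsulfonyl group and is linked to a chain of two nitrogens, with N9 in the middle carrying a formal plus charge and N2 at the end carrying a formal minus charge. The alkyne in each member is terminal: C4 holds a hydrogen, and C3 holds the group that varies.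

In both members two bonds form, C7-C3 and N2-C4. No bond breaks in either drawing. C7-N9 drops to a single bond, and the triple bond C3-C4 ends as a double bond. The varied group sits directly on C3, an atom that gains a bond; in the cyanomethyl member, the methylene stands between the cyano group and C3.

Each product is a five-membered ring with two neighbouring nitrogen atoms. The ring runs C7, N9, N2, C4, C3 and back to C7, with C7 still holding the ester and the methylsulfonyl group and C3 still holding the varied group.

The level and the medium stay the same throughout: B3LYP-D3(BJ)/def2-SVP, in the gas phase; both kinds of energy are asked on one set of geometries, optimised at B3LYP-D3(BJ)/def2-SVP, with the harmonic frequencies from there; both members' barriers are counted from the separated molecules; no lower barrier is named where the two lie within 1.0 kcal/mol; the zero-point-corrected energy is the electronic energy plus the zero-point energy of the harmonic vibrations.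

The cyanomethyl member's barrier stands at 9.6 kcal/mol and the 2-furyl member's at 13.2 kcal/mol in electronic energy: the two lie 3.6 kcal/mol apart, and the cyanomethyl member has the lower barrier.

The barriers in the zero-point-corrected energy are 10.5 kcal/mol for the cyanomethyl member and 13.6 kcal/mol for the 2-furyl member; the cyanomethyl member's is the lower by 3.1 kcal/mol.

Going from electronic energy to the zero-point-corrected energy, the barrier of the cyanomethyl member moves by +0.9 kcal/mol, that of the 2-furyl member by +0.4 kcal/mol; with its sign, as the 2-furyl member's barrier less the cyanomethyl member's, the gap reads +3.6 kcal/mol and then +3.1 kcal/mol: a move of 0.5 kcal/mol.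

Among 327 counted pairs that 313 reactions of the class form, a barrier's move has a median size of 1.1 kcal/mol, a gap's move one of 0.2 kcal/mol, and eight of ten gaps move by no more than 0.3 kcal/mol; of the 226 pairs whose gap is called in electronic energy, the order is kept in the zero-point-corrected energy by 219, turned round by none and too close to call for 7; this pair is among those counted.

Should a further pair of this class come up, carry the gap over from electronic energy to the zero-point-corrected energy unchanged and allow 0.3 kcal/mol, which covers eight cases of ten; the barriers themselves move at least twice as far: 1.1 kcal/mol in the median against 0.2 kcal/mol; what is counted is how the change of the kind of energy carries through a pair, not the error of the harmonic treatment.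

The gap of this pair moves by 0.5 kcal/mol, which lies beyond the 0.3 kcal/mol of eight in ten; the pair's order holds: the cyanomethyl member has the lower barrier in electronic energy and in the zero-point-corrected energy.

How often such an estimate holds was counted on some computed cases of the class; for further cases it may hold less often.

Outside that comparison, on the same geometries, the more reliable ωB97M-V/def2-TZVP gives electronic barriers of 17.8 kcal/mol for the cyanomethyl member and 20.9 kcal/mol for the 2-furyl member.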